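`c1coc(-c2cc[c:5]([N:1]=[N+:6]=[N-:7])[n:2]c2)n1`

The question is what exchanging the oxazol-2-yl group for a tert-butoxy group does to the barrier of the ring closure of an azidopyridine to its fused tetrazole. In both reactants the azide stands on C5 through N1, and the ring nitrogen N2 stands next to C5. The oxazol-2-yl member runs as `c1coc(-c2cc[c:5]([N:1]=[N+:6]=[N-:7])[n:2]c2)n1>>c1coc(-c2cc[c:5]3[n:1][n:6][n:7][n:2]3c2)n1`, and the tert-butoxy member as `CC(C)(C)Oc1cc[c:5]([N:1]=[N+:6]=[N-:7])[n:2]c1>>CC(C)(C)Oc1cc[c:5]2[n:1][n:6][n:7][n:2]2c1`. The varied group sits on neither a reacting atom nor a neighbour of one: it stands on the ring carbon para to C5 and meta to N2. N2-N7 is the new bond. The product has a five-membered tetrazole ring fused to the pyridine ring.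

From the structures alone, the closure would need a nucleophilic N2 and a terminal N7 willing to accept its lone pair. The forecaster reasoned that the oxygen of the tert-butoxy group would donate into the ring and raise the electron density at C5 and along the azide chain. The forecaster expected this to lower the cost of bending and of bond formation at N7. The forecaster pictured the oxazol-2-yl group as a mild acceptor that would pull density out of the pyridine ring and make the closure somewhat harder. The forecaster concluded that the tert-butoxy member would have the lower barrier, and it also guessed the size of the gap.

The level is ωB97M-V/def2-TZVP//B3LYP-D3(BJ)/def2-SVP in the gas phase and the energies are given in electronic energy, unless something else is named; a barrier is counted from the reactant at its lowest located minimum. On the order of the two members, the blind forecast that the tert-butoxy member would have the lower barrier does not hold: the barrier in electronic energy above the reactant at its lowest located minimum at ωB97M-V/def2-TZVP//B3LYP-D3(BJ)/def2-SVP in the gas phase for the tert-butoxy member, 22.0 kcal/mol, is higher than that for the oxazol-2-yl member, 20.2 kcal/mol. The blind forecast of 1.5 kcal/mol for the gap by which the tert-butoxy member would lie below the other, both barriers taken in electronic energy above the reactant at its lowest located minimum at ωB97M-V/def2-TZVP//B3LYP-D3(BJ)/def2-SVP in the gas phase, came out 3.3 kcal/mol too large. For the substitution itself, the barrier in electronic energy above the reactant at its lowest located minimum at ωB97M-V/def2-TZVP//B3LYP-D3(BJ)/def2-SVP in the gas phase of the tert-butoxy member lies 1.8 kcal/mol above that of the oxazol-2-yl member.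

Next comes the transition state of each member, and the distance to read there is the one between the ring nitrogen and the azide end. N2-N7 at the transition state of the oxazol-2-yl member, 1.97 Å, and that bond at the transition state of the tert-butoxy member, 1.98 Å, are about the same. On how far the bonds have come, by bond order is meant the Wiberg bond order in the IAO basis, at B3LYP-D3(BJ)/def2-SVP, and the transition state is early in both members.

The step ends at the closed bicycle. The reaction energy in electronic energy between the separate, relaxed molecules of the two sides at ωB97M-V/def2-TZVP//B3LYP-D3(BJ)/def2-SVP in the gas phase for the oxazol-2-yl member, -3.7 kcal/mol, and that for the tert-butoxy member, -4.3 kcal/mol, are about the same.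

The geometry optimisation itself supplies a second pair of barriers. The first is a 20.8 kcal/mol barrier in electronic energy above the reactant at its lowest located minimum at B3LYP-D3(BJ)/def2-SVP in the gas phase for the oxazol-2-yl member. The second is a 21.8 kcal/mol barrier in electronic energy above the reactant at its lowest located minimum at B3LYP-D3(BJ)/def2-SVP in the gas phase for the tert-butoxy member.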